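I begin with what the forecaster had in front of it: `Clc1ccc(/[CH:5]=[S+:4]/[O-:1])cc1.CS[CH:8]=[CH2:7]>>CS[C@@H:8]1[C@@H:5](c2ccc(Cl)cc2)[S:4][O:1][CH2:7]1`. The forecaster thought of a three-atom dipole adding across a double bond.

The step drawn here, read from left to right, is a 1,3-dipolar cycloaddition of a sulfine (a thiocarbonyl oxide) to an alkene.

Partner A is `[O-:1]/[S+:4]=[CH:5]/c1ccc(Cl)cc1`, which bears O1, S4 and C5, and partner B is `[CH2:7]=[CH:8]SC`, which bears C7 and C8.

I read the drawing before anything else. In partner A, S4 is bonded to both O1 and C5. The drawing puts a formal positive charge on S4 and a formal negative charge on O1. C5 carries the chlorophenyl ring and one hydrogen. In partner B, C8 carries the methylthio group and C7 is the methylene end. Two bonds form: C5-C8 and O1-C7. C8-C7 drops to a single bond. C5-S4 drops to a single bond as well. The product is a five-membered ring of O1, S4, C5, C8 and C7. That reading is fixed, and I move on to the forecast.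

The forecaster reasoned that O1 would be the small and nucleophilic end of the dipole. It expected C7, the terminal carbon, to be the easy partner for that oxygen. O1-C7 should therefore be the more developed bond and the short one. The forecaster reasoned that C5-C8 would stay long because it would join two substituted carbons. The forecaster argued that conjugation of the dipole with the chlorophenyl ring would raise the barrier. It expected a further cost from a mismatch of polarity at the C5-C8 end. The forecaster judged that bond development would sit roughly midway between reactants and product. It concluded that the transition state should be central.

Now I leave the drawing and go to the calculation. The path has a single stage. At the transition state the reacting atoms form a ring of five atoms, and the arrangement is exo. I take the carbon end of the dipole to begin with. The optimised structure has C5-C8 at 2.30 Å at the transition state.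

The forecast of 2.45 Å for C5-C8 came out 0.15 Å too long, which counts as a hit.

The oxygen end comes next, with O1-C7 at 2.01 Å.

The forecast of 2.05 Å for O1-C7 came out 0.04 Å too long, which counts as a hit.

For scale, I need the finished ring, which has C5-C8 at 1.54 Å at the product end of the path and O1-C7 at 1.43 Å.

I turn to bond orders. Charges are IAO charges and bond orders are Wiberg bond orders in the IAO basis, at B3LYP-D3(BJ)/def2-SVP. How far have the two new bonds come? The saddle point carries a C5-C8 bond order of 0.33 at the transition state and an O1-C7 bond order of 0.41. The bonds of the two partners stand there too, with a C5-S4 bond order of 1.26, a C8-C7 bond order of 1.48 and an O1-S4 bond order of 1.10. I put the progress in plain figures: C5-C8 has made 34% of its change in bond order, and O1-C7 has made 42% of its change in bond order. The same structure has a synchronicity of 0.90 at the transition state. On average the two forming bonds stand at 38% of their change in bond order at the transition state.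

The blind forecast that the transition state would be central does not hold: the transition state is early.

That settles the geometry. Now I need energies, and I fix my terms: what follows is electronic energy at ωB97M-V/def2-TZVP on geometries from B3LYP-D3(BJ)/def2-SVP in the gas phase wherever nothing else is named, with each barrier counted from the separated molecules.

Which orbitals meet across the gap? Partner B has the HOMO of partner B at -5.8 eV at B3LYP-D3(BJ)/def2-SVP, and partner A has the LUMO of partner A at -2.8 eV at B3LYP-D3(BJ)/def2-SVP. The gap from the HOMO of partner B to the LUMO of partner A at B3LYP-D3(BJ)/def2-SVP, 3.0 eV, is smaller than the gap from the HOMO of partner A to the LUMO of partner B at B3LYP-D3(BJ)/def2-SVP, 6.4 eV. I check the charge next: partner B has given up 0.12 e of charge at the transition state, and partner A has taken up 0.12 e of charge at the transition state.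

Now for the price of reaching the saddle point. The two partners must bend, and then they attract each other. The 12.5 kcal/mol of electronic energy to distort partner A, the 8.9 kcal/mol of electronic energy to distort partner B and the electronic interaction energy of -13.0 kcal/mol between them add up to the barrier of 8.4 kcal/mol in electronic energy above the separated molecules at B3LYP-D3(BJ)/def2-SVP in the gas phase.

I look at the whole step once. From one side to the other it comes to a reaction energy of -34.9 kcal/mol in electronic energy between the separate, relaxed molecules of the two sides at ωB97M-V/def2-TZVP//B3LYP-D3(BJ)/def2-SVP in the gas phase.

One height remains. The calculation arrives at a barrier of 19.6 kcal/mol in electronic energy above the separated molecules at ωB97M-V/def2-TZVP//B3LYP-D3(BJ)/def2-SVP in the gas phase.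

The blind forecast of 17.0 kcal/mol for the barrier in electronic energy above the separated molecules at ωB97M-V/def2-TZVP//B3LYP-D3(BJ)/def2-SVP in the gas phase came out 2.6 kcal/mol too low.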